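`CO[C:3]1=[C:7](C)[CH2:6][S:2](=O)(=O)[CH2:1]1>>CO[C:3]([C:7](C)=[CH2:6])=[CH2:1].O=[S:2]=O`

`CCOC(=O)[C:3]1=[C:7](C)[CH2:6][S:2](=O)(=O)[CH2:1]1>>CCOC(=O)[C:3]([C:7](C)=[CH2:6])=[CH2:1].O=[S:2]=O`

As drawn, from left to right, either reaction is a cheletropic loss of sulfur dioxide from a 3-sulfolene to a diene.

The methoxy member and the ethoxycarbonyl member share one skeleton. Each reactant is a five-membered ring of C1, C3, C7, C6 and S2, in which the sulfur atom S2 carries two doubly bonded oxygens and stands between the methylene carbons C1 and C6. A double bond joins C3 and C7, and C7 bears a methyl group. In both reactions C6-S2 breaks and C1-S2 breaks; the ring opens, and S2 leaves with its two oxygens as sulfur dioxide. Within the carbon chain, C6-C7 rises to a double bond, C3-C1 rises to a double bond, and C7-C3 drops to a single bond. The organic product is an open-chain diene with C1 and C6 as its methylene ends. The one group that differs stands on C3: a methoxy group, attached through its oxygen, in the methoxy member, and an ethoxycarbonyl group, attached through its carbonyl carbon, in the ethoxycarbonyl member. C3 holds no bond to sulfur; it is directly bonded to C1, one of the two carbons that loses its bond to S2. The group stays on C3 in the diene.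

Which barrier is the lower is said only for gaps over 1.0 kcal/mol; a barrier means, for both members, the height above the reactant at its lowest located minimum; all barriers here are electronic energies in the gas phase; each structure is the one optimised at B3LYP-D3(BJ)/def2-SVP, whatever the level of its energy.

At M06-2X/def2-TZVP one finds a barrier of 29.6 kcal/mol for the methoxy member and of 33.7 kcal/mol for the ethoxycarbonyl member; the methoxy member's is the lower by 4.1 kcal/mol.

At ωB97M-V/def2-TZVP, the methoxy member has a barrier of 31.4 kcal/mol and the ethoxycarbonyl member one of 36.1 kcal/mol: the two lie 4.7 kcal/mol apart, and the methoxy member has the lower barrier.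

Between M06-2X/def2-TZVP and ωB97M-V/def2-TZVP the two barriers move by +1.8 kcal/mol (the methoxy member) and +2.4 kcal/mol (the ethoxycarbonyl member); taken as the ethoxycarbonyl member's barrier less the methoxy member's, the gap is +4.1 kcal/mol at M06-2X/def2-TZVP and +4.7 kcal/mol at ωB97M-V/def2-TZVP, a move of 0.6 kcal/mol.

Across 397 counted pairs of 293 reactions in this class, the median size of a barrier's move is 2.1 kcal/mol, that of a gap's move 0.2 kcal/mol; 0.4 kcal/mol or less is the move of eight gaps in ten; the order that is called at M06-2X/def2-TZVP, in 240 pairs, stands at ωB97M-V/def2-TZVP in 227, is turned round in none and is too close to call in 13; this pair is one of those counted.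

With a further pair of the class in view, the gap at M06-2X/def2-TZVP carries over to ωB97M-V/def2-TZVP as it is, within 0.4 kcal/mol in eight cases of ten; a single barrier is another matter: its median move, 2.1 kcal/mol, is at least twice the gap's, 0.2 kcal/mol; what is counted is what the change of level does to a pair's gap, not the error of either level.

This pair's gap moves by 0.6 kcal/mol, beyond the allowance of 0.4 kcal/mol; the order of the two holds, with the methoxy member the lower at M06-2X/def2-TZVP as at ωB97M-V/def2-TZVP.

How often such an estimate holds was counted on some computed cases of the class; for further cases it may hold less often.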